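Which bonds change in this step, and how high is its barrier?

The groups on the reacting atoms can be read off the reaction as drawn, `CN(C)C(=O)[CH2:2][C:7](=O)[N-:1][N+:9](C)(C)C>>CN(C)C(=O)[CH2:2][N:1]=[C:7]=O.C[N:9](C)C`. As drawn, from left to right, this step is a Curtius-type rearrangement of an N-acyl aminimide, the carbon group passing from the acyl carbon to nitrogen as the tertiary amine leaves.

The reactant is neutral overall and carries two formal charges on neighbouring atoms: N1 is negative and N9 is positive. N9 has four bonds, three to methyl groups and one to N1. N1 has two neighbours, N9 and the acyl carbon C7. C7 carries a doubly bonded oxygen and is also joined to the methylene carbon C2. C2 bears two hydrogens, and its remaining neighbour is the carbonyl carbon of a dimethylamide group.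

Two bonds break, C2-C7 and N1-N9, and one forms, C2-N1. C7-N1 rises to a double bond. Both formal charges are gone in the products. The new organic product `CN(C)C(=O)[CH2:2][N:1]=[C:7]=O` is an isocyanate: N1 now bears C2 and a double bond to C7, and C7 has two double bonds, one to N1 and one to its oxygen. The other product `C[N:9](C)C` is trimethylamine, in which N9 is neutral and has three bonds.

Harmonic frequencies, geometries and energies all come from B3LYP-D3(BJ)/def2-SVP; an ideal gas, 1 atm, 298.15 K; both barriers are heights above the reactant at its lowest located minimum; throughout this class one molecule passes through the saddle point. To reach a free energy of activation the electronic barrier is corrected for zero-point energy, for thermal enthalpy and, through minus the temperature times its change, for entropy. This step's correction, -5.8 kcal/mol, is the barrier in free energy, 29.2 kcal/mol, less the electronic barrier, 35.0 kcal/mol. 33 steps counted for the class: a median correction of -5.8 kcal/mol, four in five between -6.1 kcal/mol and -5.3 kcal/mol; this step's correction lies inside that range. The class's lesson for a further step: electronic barrier less 5.8 kcal/mol for the barrier in free energy; a margin of 0.5 kcal/mol covered at least four in five counted steps. On this step the rule predicts 29.2 kcal/mol, the calculation finds 29.2 kcal/mol, 0.0 kcal/mol away, inside the margin.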